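The reactant, `O=C([C:8]1=[CH:5][CH2:4][O:9][S@:2](=O)[CH2:1]1)C(F)(F)F`, is a six-membered ring. Its ring atoms run C1, S2, O9, C4, C5 and C8, and then back to C1. C1 is a methylene carbon between S2 and C8, and C4 is a methylene carbon between C5 and O9. S2 carries a second oxygen outside the ring besides its ring bonds to C1 and O9. C8 carries the trifluoroacetyl group and is doubly bonded to C5, which bears one hydrogen. The step in full is `O=C(C(F)(F)F)[C:8]1=[CH:5][CH2:4][O:9][S@:2](=O)[CH2:1]1>>O=C(C(F)(F)F)[C:8]([CH:5]=[CH2:4])=[CH2:1].O=[S:2]=[O:9]`.

The step drawn here, read from left to right, is a retro-hetero-Diels-Alder loss of sulfur dioxide from a sultine to a diene.

Two bonds break, C1-S2 and C4-O9. These are the bonds that tie the sulfur unit to the carbon chain, so the chain C1, C8, C5, C4 leaves as one molecule with the trifluoroacetyl group on C8, and S2 leaves with O9 and its second oxygen. In the drawn diene, C1-C8 and C5-C4 each rise to a double bond, C8-C5 drops to a single bond, and O9-S2 rises to a double bond in the sulfur dioxide. The drawing names these bonds; it gives neither a height for the barrier nor a position for the transition state on the path, and these are what the calculation supplies.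

What follows is electronic energy at B3LYP-D3(BJ)/def2-SVP in the gas phase wherever nothing else is named, with each barrier counted from the minimum at the reactant end of the path. The transition state computed for this step is the exo one. Bond orders are Wiberg bond orders in the IAO basis.

Where does the transition state lie? The transition state lies at 46% of the stretch of the path in which the bonds change. At that place the bonds to look at are C1-S2 and C4-O9, each with a methylene carbon at one end: at 46% of the stretch of the path in which the bonds change the electronic energy at B3LYP-D3(BJ)/def2-SVP in the gas phase is 24.1 kcal/mol above the minimum at the reactant end of the path, with C1-S2 at 2.31 Å (bond order 0.40), C4-O9 at 1.98 Å (0.39).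

How far have the bond changes come at that point? Judged by how far the bond changes have come at the transition state, 57% on average (under 40% early, over 60% late), the transition state is central; the per cent of the stretch says where it lies on the way, which is another measure.

How high is the barrier? The calculation gives a 24.1 kcal/mol barrier in electronic energy above the minimum at the reactant end of the path at B3LYP-D3(BJ)/def2-SVP in the gas phase, set beside a 28.9 kcal/mol barrier in electronic energy above the minimum at the reactant end of the path at ωB97M-V/def2-TZVP//B3LYP-D3(BJ)/def2-SVP in the gas phase. The path runs in one stage.

Then, with C1-S2 and C4-O9 still in view, at 97% of the stretch of the path in which the bonds change the electronic energy at B3LYP-D3(BJ)/def2-SVP in the gas phase is 14.1 kcal/mol above the minimum at the reactant end of the path, with C1-S2 at 2.78 Å (bond order 0.08), C4-O9 at 2.70 Å (0.04).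

The point at 97% of that stretch is not the path's end: its energy stands 3.0 kcal/mol above the minimum at the product end of the path. The step has an 11.1 kcal/mol reaction energy in electronic energy between the minima at the two ends of the path at B3LYP-D3(BJ)/def2-SVP in the gas phase.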